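Start with what is drawn. You have two nitrones, `[CH2:6]=[N+:2]([O-:9])CC` and `[CH2:6]=[N+:2]([O-:9])C1CC1`, and each meets the same alkene, `[CH2:3]=[CH:5]C(=O)C(F)(F)F`. What differs? Only the group on N2: ethyl in the one member, cyclopropyl in the other. Where does that group sit relative to the reacting atoms? N2 forms no new bond of its own, but it stands directly next to C6 and O9, and those two atoms do. C6 joins C5, the alkene carbon that bears the ketone group, and O9 joins the methylene end C3. Two bonds form, C6-C5 and O9-C3, and a ring of five atoms closes. So the varied group sits on the atom between the two ends that react.

What would you forecast from the structures alone? The forecaster reasoned that an ethyl chain would act on N2 through weak inductive donation only. It reasoned that the bent bonds of a cyclopropyl ring would donate into the neighbouring unsaturated system. That should make the cyclopropyl nitrone a slightly better donor toward the alkene. The forecaster concluded that the cyclopropyl member should have the lower barrier, and it guessed the size of the gap too.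

What follows is electronic energy at ωB97M-V/def2-TZVP on geometries from B3LYP-D3(BJ)/def2-SVP in the gas phase wherever nothing else is named, with each barrier counted from the separated molecules. On the direction of the effect: the blind forecast that the cyclopropyl member would have the lower barrier does not hold: the barrier in electronic energy above the separated molecules at ωB97M-V/def2-TZVP//B3LYP-D3(BJ)/def2-SVP in the gas phase for the cyclopropyl member, 2.9 kcal/mol, is higher than that for the ethyl member, -0.4 kcal/mol. The blind forecast of 1.2 kcal/mol for the gap by which the cyclopropyl member would lie below the other, both barriers taken in electronic energy above the separated molecules at ωB97M-V/def2-TZVP//B3LYP-D3(BJ)/def2-SVP in the gas phase, came out 4.5 kcal/mol too large. Going from the ethyl group to the cyclopropyl group on N2, the barrier in electronic energy above the separated molecules at ωB97M-V/def2-TZVP//B3LYP-D3(BJ)/def2-SVP in the gas phase of the cyclopropyl member lies 3.3 kcal/mol above that of the ethyl member.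

Now take each member to its transition state and ask about the two new bonds. Bond orders are Wiberg bond orders in the IAO basis and charges are IAO charges, at B3LYP-D3(BJ)/def2-SVP. Which of the two has come further in each member? O9-C3 is further along than C6-C5 at the transition state of the ethyl member, and at the transition state of the cyclopropyl member, O9-C3 is further along than C6-C5. How evenly do the two bonds change across the step? The synchronicity at the transition state of the cyclopropyl member, 0.72, is larger than that at the transition state of the ethyl member, 0.56. Next, look at C5, the atom that bears the ketone group: it carries -0.30 e on C5 at the transition state of the ethyl member and -0.28 e on C5 at the transition state of the cyclopropyl member. For the remaining measures you can compare, the two members are about the same in the mean share of their change in bond order that the two forming bonds have made, the charge on C6, the charge on O9 and the charge on C3, all at the transition state. And where on the path does the saddle point stand? The transition state is central in both members. What about the end of the step? The reaction energy in electronic energy between the separate, relaxed molecules of the two sides at ωB97M-V/def2-TZVP//B3LYP-D3(BJ)/def2-SVP in the gas phase for the ethyl member, -32.4 kcal/mol, and that for the cyclopropyl member, -32.1 kcal/mol, are about the same. A final comparison closes the case: the barrier in electronic energy above the separated molecules at B3LYP-D3(BJ)/def2-SVP in the gas phase for the cyclopropyl member, -1.6 kcal/mol, is higher than that for the ethyl member, -4.9 kcal/mol.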